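`N/[C:6](O)=[CH:7]/[C:8]([CH:4]=O)=[CH2:3]`

Bonds to keep straight for this one: C6-C4 forms and C8-C4 breaks. That is the whole skeleton change, a formyl group walking from one carbon to another.

Reactant is `N/[C:6](O)=[CH:7]/[C:8]([CH:4]=O)=[CH2:3]`. The aldehyde carbon C4 hangs on C8, and C8 also carries the terminal methylene C3 through a double bond. C8 is joined to C7 by a single bond, and C7 is doubly bonded to C6, the carbon bearing the amino and hydroxyl groups. Product is `N[C:6](O)([CH:4]=O)[CH:7]=[C:8]=[CH2:3]`. Now C4 sits on C6, which has four single bonds, and the chain from C7 through C8 to C3 is drawn as an allene. Reading the two drawings against each other: C6-C7 drops to a single bond and C8-C7 rises to a double bond. At the saddle point four of the five labelled atoms form a ring, and one of the changing bonds lies outside it.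

The saddle point and the minima on both sides of it were optimised at B3LYP-D3(BJ)/def2-SVP; every other level here is a single point on those geometries. Convention for my energies: barriers are counted from the minimum at the reactant end of the path; unless something else is named they are given in electronic energy, in the gas phase, at B3LYP-D3(BJ)/def2-SVP.

Questions I want answered before I quote any number from this step. How high is the barrier for moving a formyl group this way? By how much does that number differ when the level is swapped? What does the dispersion term contribute?

Dispersion term to begin with: at B3LYP-D3(BJ)/def2-SVP, in electronic energy, the D3(BJ) dispersion term moves the barrier, counted from the minimum at the reactant end of the path, by 0.4 kcal/mol, which counts as about the same. Next level in the list: set against B3LYP-D3(BJ)/def2-SVP, M06-2X/def2-TZVP//B3LYP-D3(BJ)/def2-SVP lowers the barrier, counted from the minimum at the reactant end of the path, by 6.8 kcal/mol, both in electronic energy in the gas phase. And the remaining one: set against B3LYP-D3(BJ)/def2-SVP, ωB97M-V/def2-TZVP//B3LYP-D3(BJ)/def2-SVP lowers the barrier, counted from the minimum at the reactant end of the path, by 5.6 kcal/mol, both in electronic energy in the gas phase.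

Now the barriers themselves, same order of levels. The geometry's own level yields a barrier of 92.1 kcal/mol in electronic energy above the minimum at the reactant end of the path at B3LYP-D3(BJ)/def2-SVP in the gas phase. Leaving the dispersion term out, the calculation finds a barrier of 91.7 kcal/mol in electronic energy above the minimum at the reactant end of the path at B3LYP/def2-SVP//B3LYP-D3(BJ)/def2-SVP in the gas phase. The next single point comes out as a barrier of 85.3 kcal/mol in electronic energy above the minimum at the reactant end of the path at M06-2X/def2-TZVP//B3LYP-D3(BJ)/def2-SVP in the gas phase. The remaining single point has a barrier of 86.5 kcal/mol in electronic energy above the minimum at the reactant end of the path at ωB97M-V/def2-TZVP//B3LYP-D3(BJ)/def2-SVP in the gas phase.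

Reaction energies, kept apart from the barriers. How does the allene product stand against the reactant? The starting entry is a reaction energy in electronic energy between the minima at the two ends of the path at B3LYP-D3(BJ)/def2-SVP in the gas phase that comes to 38.7 kcal/mol. Then comes a reaction energy in electronic energy between the minima at the two ends of the path at B3LYP/def2-SVP//B3LYP-D3(BJ)/def2-SVP in the gas phase that comes to 38.3 kcal/mol. After that I note a reaction energy in electronic energy between the minima at the two ends of the path at M06-2X/def2-TZVP//B3LYP-D3(BJ)/def2-SVP in the gas phase that comes to 31.4 kcal/mol. The closing entry is a reaction energy in electronic energy between the minima at the two ends of the path at ωB97M-V/def2-TZVP//B3LYP-D3(BJ)/def2-SVP in the gas phase that comes to 30.6 kcal/mol.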